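In the reaction `C[C:6](=O)[O:5]/[C:9](C)=[N:4]/C1CC1>>C[C:6](=O)[N:4](C1CC1)[C:9](C)=[O:5]`, the bond to be made is N4-C6 and the bond to be broken is O5-C6. As drawn, from left to right, this step is a Mumm rearrangement. On the left stands `C[C:6](=O)[O:5]/[C:9](C)=[N:4]/C1CC1`, an isoimide. Its acetyl group, with C6 as the carbonyl carbon, is attached through O5 to C9, and C9 is joined to N4 by a double bond. An open chain of atoms therefore runs from C6 through O5 and C9 to N4, and the new bond links the two ends of that chain. N4 carries a cyclopropyl group, a three-membered carbon ring, and bears no hydrogen. C9 carries a methyl group, and C6 carries a methyl group and its carbonyl oxygen. On the right stands `C[C:6](=O)[N:4]([C:9](C)=[O:5])C1CC1`, an imide, in which N4 is bonded to C6 and C9 as the carbonyl carbons of two acetyl groups. O5 has no bond to C6 on this side and is the carbonyl oxygen on C9. C9-O5 rises to a double bond, and C9-N4 drops to a single bond. Each side of the step is a single neutral molecule, and the two molecules contain the same atoms in the same numbers.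

A reaction energy here is the product side's energy less the reactant side's, taken between the reactant and the product, each at its lowest located minimum; energies, geometries and harmonic frequencies alike come from B3LYP-D3(BJ)/def2-SVP, gas phase; throughout this class one molecule becomes another; 298.15 K, every species an ideal gas at 1 atm. The correction of this step is +2.2 kcal/mol: its reaction energy is -14.8 kcal/mol in electronic energy and -12.6 kcal/mol in free energy. By itself the entropy term is +1.7 kcal/mol: no molecule is gained or lost, so little free motion is traded for vibration or back; beside the entropy term stands +0.5 kcal/mol of zero-point energy and thermal enthalpy. Over all 14,077 computed steps in which one molecule becomes another, whatever their class, none larger than 26 non-hydrogen atoms, around a median of 0.0 kcal/mol, four in five of the corrections lie from -1.7 kcal/mol to +2.8 kcal/mol; where no class is known, nothing is added to the electronic reaction energy; keep a margin of 2.8 kcal/mol. +1.7 kcal/mol is the median correction of 147 counted steps of this one class; four in five of them lie from +1.0 kcal/mol to +2.3 kcal/mol; the step told here stands inside that range. To estimate the reaction energy in free energy of a further step of this class, add 1.7 kcal/mol to its electronic reaction energy and allow 0.7 kcal/mol (how far that range reaches from its median); a margin here is on the correction alone, not on the reaction energy's own accuracy. Here the rule by the count of molecules leaves -14.8 kcal/mol as it stands, and the calculation gives -12.6 kcal/mol: a gap of 2.2 kcal/mol, inside that rule's margin of 2.8 kcal/mol. By the class's rule the estimate is -14.8 kcal/mol plus 1.7 kcal/mol, or -13.1 kcal/mol: a gap of 0.5 kcal/mol to the computed -12.6 kcal/mol, inside that rule's margin of 0.7 kcal/mol; on this step the class's rule is the closer of the two.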